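Take this step as drawn: `n1c(SCC(N(c2[c:5]cc(cc2[N+]([O-])=O)C)C[CH:9]=[CH2:3])=O)n(c2c1cccn2)-c1c(C)cc(cc1C)C>>Cc1cc(c(-n2c(SCC(=O)N3C[CH:9][CH2:3][c:5]4cc(cc([N+](=O)[O-])c34)C)nc3cccnc32)c(c1)C)C`. What sits on the reacting atoms? C5 is a carbon of the benzene ring, it carries the unpaired electron, and it bears no hydrogen. One of its ring neighbours holds the amide nitrogen, and the next ring carbon beyond that one holds the nitro group. The other neighbour of C5 is a ring carbon with a hydrogen, next to the ring carbon with the methyl group.

Now look at the nitrogen. It carries the allyl group: a methylene, then C9, then C3, with the double bond between C9 and C3. C3 is the terminal methylene, and C9 bears one hydrogen. The third bond of the nitrogen goes to the amide carbonyl, whose chain runs through sulfur to a fused ring system.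

Which bonds change? C3-C5 forms, and C3-C9 falls to a single bond. Which carbon holds the unpaired electron in the product? You can read it off the drawing: C9. What happens here is an attack of an aryl radical on an allyl group that closes a six-membered ring.

How far apart are C3 and C5 in the transition structure? The optimised structure shows a C3-C5 separation of 2.32 Å in the transition state, and beside it C3-C9 measuring 1.35 Å at the transition state. Compare the double bond as you meet it in the calculation, with C3-C9 at 1.32 Å in the path's first minimum. And the finished ring? It has C3-C5 measuring 1.51 Å at the product end, alongside C3-C9 measuring 1.49 Å at the path's product end.

How high is the climb, and where does the step finish? Now the energies: counting starts at the reactant-side minimum, with gas-phase electronic energy. The source of both geometries and energies is OrbMol v2 (a neural network potential). The ring closure needs a barrier of 5.0 kcal/mol. The step comes out with a reaction energy that comes to -40.1 kcal/mol between the path's two minima. The path was followed from a single initial conformer. The potential was built to copy ωB97M-V/def2-TZVPD.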